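`CC(=O)O[C:6]([CH:7]=[CH2:8])=[CH2:9].O=C[C:5](Cl)=[CH2:2]>>CC(=O)O[C:6]1=[CH:7][CH2:8][CH2:2][C@@:5](Cl)(C=O)[CH2:9]1`

`C[C:6]([CH:7]=[CH2:8])=[CH2:9].O=C[C:5](Cl)=[CH2:2]>>C[C:6]1=[CH:7][CH2:8][CH2:2][C@:5](Cl)(C=O)[CH2:9]1`

Each of the two reactions drawn here, read from left to right, is a Diels-Alder reaction.

The single change between the two structures sits on C6: the acetoxy member has an acetoxy group there, bound through its ester oxygen, and the methyl member has a methyl group. Note to self: the diene of the methyl member is isoprene, and the diene of the acetoxy member has the same four-carbon chain, C9, C6, C7, C8, with the ester on C6. The partner is the same molecule in both, an acrolein whose C5 carries chlorine and the formyl group, with C2 as its methylene end. In both members two bonds form, C8-C2 and C9-C5, and no bond breaks outright. C6-C9, C8-C7 and C2-C5 each drop to a single bond, and C7-C6 rises to a double bond. C6 itself forms no new bond; it stands next to C9, one of the two carbons of the diene that do. Each product is a cyclohexene, a six-membered ring of C2, C5, C9, C6, C7 and C8, with its double bond between C6 and C7 and the varied group still on C6. C5 ends up bonded to chlorine, the formyl group, C2 and C9.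

No structure is optimised anew for the other kind of energy: geometries and harmonic frequencies are those of B3LYP-D3(BJ)/def2-SVP; two barriers that lie 1.0 kcal/mol or less apart count as too close to call; the barriers are given at B3LYP-D3(BJ)/def2-SVP, in the gas phase, all of them; either member's barrier starts from the separated molecules; a free energy here means 298.15 K and an ideal gas at 1 atm for every molecule; two freely moving molecules have become one body at the saddle point, which trades translation and rotation for vibration, and the free energy counts this trade where the electronic energy does not. Each member's transition state is the exo one; the endo paths are not compared here.

In electronic energy one finds a barrier of 8.9 kcal/mol for the acetoxy member and of 8.9 kcal/mol for the methyl member: the two are the same to the tenth, too close to call.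

For the acetoxy member the barrier in free energy is 24.3 kcal/mol, for the methyl member it is 23.0 kcal/mol; the methyl member's is the lower by 1.3 kcal/mol.

From electronic energy to free energy the acetoxy member's barrier moves by +15.4 kcal/mol and the methyl member's by +14.1 kcal/mol; the gap, the methyl member's barrier less the acetoxy member's, goes from 0.0 kcal/mol to -1.3 kcal/mol: a move of 1.3 kcal/mol.

With 3,505 pairs of 3,749 reactions of this class counted, a single barrier moves by a median of 15.0 kcal/mol, the gap of a pair by a median of 0.3 kcal/mol, signs left aside; eight of ten gaps stay within 0.7 kcal/mol; among the 2,051 pairs with a called gap in electronic energy the order is the same in free energy for 1,832, the other way round for 1 and too close to call for 218; this pair is one of those counted.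

If a further pair of this class is in question, take the gap in electronic energy as the estimate of the gap in free energy, usually to within 0.7 kcal/mol; a barrier by itself moves by 15.0 kcal/mol in the median, at least twice as far as a gap (0.3 kcal/mol); what is counted is what the change of the kind of energy does to a pair's gap, not the error of the harmonic treatment.

Here the gap moves by 1.3 kcal/mol, which is beyond the allowance of 0.7 kcal/mol; too close to call in electronic energy, the pair's order is called in free energy: the methyl member has the lower barrier.

How often such an estimate holds was counted on some computed cases of the class; for further cases it may hold less often.

The electronic barriers are better taken from ωB97M-V/def2-TZVP, which on the same geometries gives 16.8 kcal/mol for the methyl member and 16.6 kcal/mol for the acetoxy member.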